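`Fc1ccccc1[CH2:4][OH:9].C/[CH:2]=[N:5]/C>>Fc1ccccc1[CH:4]=[O:9].C[CH2:2][NH:5]C`

`COC(OC)[CH2:4][OH:9].C/[CH:2]=[N:5]/C>>COC(OC)[CH:4]=[O:9].C[CH2:2][NH:5]C`

Read from left to right, both reactions drawn here are of one class: each is an uncatalysed transfer of two hydrogens from an alcohol to an imine.

What stays the same in the 2-fluorophenyl member and the dimethoxymethyl member is the imine and the reacting core of the alcohol. The imine has a double bond between C2 and N5, with a methyl group on each of these two atoms and a hydrogen on C2. The alcohol in each member is primary: C4 bears O9, H4 and a second hydrogen, and O9 bears H9. In both reactions H4 passes from C4 to C2 and H9 passes from O9 to N5: H4-C2 and H9-N5 form, H4-C4 and O9-H9 break. C4-O9 rises to a double bond, and C2-N5 drops to a single bond. The one group that differs stands directly on C4, an atom that loses a bond to hydrogen. In the 2-fluorophenyl member it is a benzene ring bonded to C4, with fluorine on the ring carbon next to the point of attachment. In the dimethoxymethyl member it is a single carbon bonded to C4, carrying two methoxy groups and a hydrogen. The imine gives one secondary amine in both reactions, with N5 bearing the former H9 and C2 now a methylene carbon bearing the former H4. The alcohol gives an aldehyde, in which C4 keeps its group and one hydrogen.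

The numbers compared are electronic energies at B3LYP-D3(BJ)/def2-SVP; the geometries come from the gas phase for both media; gaps of 1.0 kcal/mol or less are left uncalled; the two barriers have the same kind of zero: the separated molecules.

The 2-fluorophenyl member comes to a barrier of 15.6 kcal/mol in the gas phase, the dimethoxymethyl member to one of 18.9 kcal/mol; between the two lies a gap of 3.3 kcal/mol, the 2-fluorophenyl member being the lower.

In a conductor-like polarizable continuum model of acetonitrile, the 2-fluorophenyl member has a barrier of 16.9 kcal/mol and the dimethoxymethyl member one of 19.0 kcal/mol; the gap is 2.1 kcal/mol, and the lower barrier is the 2-fluorophenyl member's.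

The barriers move by +1.3 kcal/mol for the 2-fluorophenyl member and by +0.1 kcal/mol for the dimethoxymethyl member between the gas phase and the conductor-like model of acetonitrile; the gap between the two, counted as the dimethoxymethyl member's barrier less the 2-fluorophenyl member's, changes from +3.3 kcal/mol to +2.1 kcal/mol, by 1.2 kcal/mol.

With 192 pairs of 189 reactions of this class counted, 1.3 kcal/mol is the median size of a barrier's move and 0.3 kcal/mol that of a gap's; eight of ten gaps move by 0.7 kcal/mol or less; of the 103 pairs with a called gap in the gas phase the order is the same in the conductor-like model of acetonitrile for 79, the other way round for none and too close to call for 24; this pair is one of those counted.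

Should a further pair of this class come up, what the gap is in the gas phase serves as the estimate in the conductor-like model of acetonitrile, and eight of ten stay within 0.7 kcal/mol of that; a single barrier is another matter: its median move, 1.3 kcal/mol, is at least twice the gap's, 0.3 kcal/mol; none of these numbers says how accurate the continuum model is.

This pair's gap moves by 1.2 kcal/mol, beyond the allowance of 0.7 kcal/mol; the pair's order holds: the 2-fluorophenyl member has the lower barrier in the gas phase and in the conductor-like model of acetonitrile.

How often such an estimate holds was counted on some computed cases of the class; for further cases it may hold less often.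

With the geometries unchanged, a better level, ωB97M-V/def2-TZVP, gives gas-phase barriers of 26.0 kcal/mol for the 2-fluorophenyl member and 29.5 kcal/mol for the dimethoxymethyl member.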